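`C=[CH:8][O:3][CH2:6][N:1](C)C`

You start with the groups drawn on the reacting atoms: C8 bears one hydrogen and a methylene end through a carbon-carbon double bond, N1 bears two methyl groups, and C6 bears two hydrogens and is bonded to both O3 and N1, as you see in `C=[CH:8][O:3][CH2:6][N:1](C)C>>[O:3]=[CH2:6].C=[CH:8][N:1](C)C`. In this step, as in every member of its class, a carbon-nitrogen bond forms, a carbon-nitrogen bond breaks, a carbon-oxygen bond breaks and a carbon-oxygen single bond becomes a double bond; the members are steps that start from one molecule, all from two public data sets and recomputed here. Membership goes by the changing bonds and by which of them share an atom, not by what else the molecule bears; the largest member has 10 non-hydrogen atoms.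

Does a second molecule take part? No: `C=[CH:8][O:3][CH2:6][N:1](C)C` alone is the reactant. What is it? Read along its chain and you meet the vinyl group on O3, then O3 bonded to C6, then C6 bonded to the dimethylamino nitrogen N1. O3 is an ether oxygen with two carbon neighbours, C8 and C6, and N1 is a tertiary amine nitrogen with three carbon neighbours. Which bonds change? C8-O3 breaks and C6-N1 breaks, the new bond N1-C8 forms, and C6-O3 rises to a double bond. At the saddle point the reacting atoms N1, C8, O3 and C6 form a ring of four atoms. What comes out? Two molecules: formaldehyde, `[CH2:6]=[O:3]`, where C6 now bears O3 as its carbonyl oxygen, and `C=[CH:8][N:1](C)C`, where C8 now bears N1.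

Geometries from B3LYP-D3(BJ)/def2-SVP; on them electronic energies in the gas phase, barriers from the minimum at the reactant end of the path. -3.6 kcal/mol: by so much this step's barrier moves from B3LYP-D3(BJ)/def2-SVP, 56.9 kcal/mol, to ωB97M-V/def2-TZVP, 53.3 kcal/mol. Its class, 128 steps computed alike, has a median of +1.0 kcal/mol for that change, with eight of ten from -1.4 kcal/mol to +4.9 kcal/mol: this step lies under the lower end of that span. The class moves by +1.0 kcal/mol in the median, by less than its allowance; on a single step the median may help or not; for a next step computed alike expect the barrier at ωB97M-V/def2-TZVP within 3.9 kcal/mol of its barrier at B3LYP-D3(BJ)/def2-SVP plus the class's median: the sum lay that near in eight of ten or more of the steps counted. This step's own barriers, 56.9 kcal/mol at B3LYP-D3(BJ)/def2-SVP and 53.3 kcal/mol at ωB97M-V/def2-TZVP, differ by 3.6 kcal/mol; the class's median added gives a sum of 57.9 kcal/mol, 4.6 kcal/mol away: outside the allowance; on this step the median added makes the miss larger, not smaller. This step is one of the 128 steps counted.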